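Look at the two molecules before anything else. The first is `CC(C)[C:4]1([CH3:2])N=[CH:1]1`, a three-membered ring made of C4, C1 and a nitrogen. C1 carries one hydrogen and is doubly bonded to that nitrogen. C4 bears an isopropyl group and the methyl group whose carbon is C2, and H2 is one of the hydrogens on C2. The second molecule is `C[C:9]#[CH:6]`. Its internal alkyne carbon C9 carries a methyl group, and its terminal carbon C6 carries a hydrogen.

What has to happen to reach `CC(C)[C:4](/N=[CH:1]\[C:9](C)=[CH2:6])=[CH2:2]`? C6-H2 forms and C9-C1 forms. C2-H2 breaks and C4-C1 breaks, so the small ring is opened. C4-C2 rises to a double bond, and C9-C6 drops to a double bond. You can trace the reacting atoms round as H2, C2, C4, C1, C9 and C6, a ring of six atoms at the transition state.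

What would somebody expect who had only these drawings? The forecaster reasoned that propyne is a poor partner for such a transfer and that H2 comes from an unactivated methyl group. It reasoned that the opening of the small ring and the nitrogen next to C1 should still keep the barrier within reach. On the sequence, the forecaster thought that the groups on C4 would stabilise C4 as the ring bond lengthens. It therefore expected C4-C1 to change before C9-C1, with the hydrogen shift coming behind both. The forecaster pictured a single saddle point but a path in two stages, with the carbon atoms expected to reorganise on the ascent and the hydrogen expected to finish its move on the descent. The forecaster judged that breaking and making would be balanced at the saddle, so the transition state should be central.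

Now walk along the computed path. Two conventions to begin: energies are given in electronic energy at B3LYP-D3(BJ)/def2-SVP in the gas phase, unless something else is named, and a barrier is counted from the complex of the two partners; and bond orders are Wiberg bond orders in the IAO basis.

Where do the four bonds stand at the reactant end? Watch the gap between the two molecules and the two old bonds: 3% into the stretch of the path in which the bonds change, the electronic energy at B3LYP-D3(BJ)/def2-SVP in the gas phase stands at 27.4 kcal/mol above the complex of the two partners; C6-H2 is 1.87 Å long (bond order 0.05), C9-C1 is 2.40 Å long (0.05), C2-H2 is 1.10 Å long (0.90), C4-C1 is 1.52 Å long (0.93).

How high is the top? The path itself has a 52.0 kcal/mol barrier in electronic energy above the complex of the two partners at B3LYP-D3(BJ)/def2-SVP in the gas phase. On the same geometries the second method gives a 60.0 kcal/mol barrier in electronic energy above the complex of the two partners at ωB97M-V/def2-TZVP//B3LYP-D3(BJ)/def2-SVP in the gas phase. As for the height, the blind forecast of 34.0 kcal/mol for the barrier in electronic energy above the complex of the two partners at B3LYP-D3(BJ)/def2-SVP in the gas phase came out 18.0 kcal/mol too low.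

And where on the path is that top? The transition state comes at 41% of the stretch of the path in which the bonds change. On its position, the blind forecast that the transition state would be central does not hold: judged by how far the bond changes have come, the transition state is early.

Next, look past the top, at where H2 now sits and at what is left of the ring bond: 77% into the stretch of the path in which the bonds change, the electronic energy at B3LYP-D3(BJ)/def2-SVP in the gas phase stands at 10.7 kcal/mol above the complex of the two partners; C6-H2 is 1.10 Å long (bond order 0.88), C9-C1 is 1.97 Å long (0.81), C2-H2 is 1.83 Å long (0.06), C4-C1 is 1.99 Å long (0.09).

Do the ring bond and the new bond to hydrogen go their separate ways? In the calculation, along the path C4-C1 and C6-H2 change together. The blind forecast that the path would run in two stages does not hold: along the path the bonds change in one stage. That leaves the two bonds at C1: the forecast that C4-C1 would change before C9-C1 along the path has the numbers leaning in its favour: the bond orders past the top put C4-C1 ahead, though it does not lead by enough on every measure for a firm call.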